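`CC[C:5]#[N+:8][N-:9]C.C/[CH:2]=[N:6]/C`

An ethyl group sits on C5 of the nitrile imine `CC[C:5]#[N+:8][N-:9]C`, and a methyl group sits on its N9; the imine `C/[CH:2]=[N:6]/C` has a methyl group and a hydrogen on C2 and a methyl group on N6. The whole step as drawn is `CC[C:5]#[N+:8][N-:9]C.C/[CH:2]=[N:6]/C>>CC[C:5]1=[N:8][N:9](C)[C@@H:2](C)[N:6]1C`. The step drawn here, read from left to right, is a 1,3-dipolar cycloaddition of a nitrile imine to an imine.

The nitrile imine is drawn as a chain of three atoms, C5, N8 and N9, with a triple bond from C5 to N8, a formal plus charge on N8 and a formal minus charge on N9. The imine has its double bond between C2 and N6. The product `CC[C:5]1=[N:8][N:9](C)[C@@H:2](C)[N:6]1C` is one molecule with no formal charges and a ring of five atoms, in the order C5, N8, N9, C2, N6: three nitrogens and two carbons. Two bonds are new, C5-N6 and N9-C2, and no bond is gone outright. N6-C2 drops to a single bond, and C5-N8 is drawn double in the ring. N6 ends up with three single bonds, to C2, C5 and its methyl group. C2 carries four different groups, namely hydrogen, methyl, N6 and N9, and is drawn with a defined configuration.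

One set of geometries, optimised at B3LYP-D3(BJ)/def2-SVP, serves both levels; reaction energies are differences between the separate, relaxed molecules of the two sides; all energies are electronic energies in the gas phase. At B3LYP-D3(BJ)/def2-SVP this step's reaction energy is -63.0 kcal/mol; at ωB97M-V/def2-TZVP it is -67.6 kcal/mol; the shift is -4.6 kcal/mol. Over 49 counted steps of this class, shifts run from -4.9 kcal/mol to -1.7 kcal/mol in eight cases of ten, with a median of -3.0 kcal/mol; among those counted, this step lies inside that span. As to a further step of the class, the reaction energy at ωB97M-V/def2-TZVP is estimated as the one at B3LYP-D3(BJ)/def2-SVP less 3.0 kcal/mol; the margin is 1.9 kcal/mol, that span's farthest reach from its median; such a margin covers the move from one level to the other and says nothing of the error left at the second. On this step: -63.0 kcal/mol less 3.0 kcal/mol gives -66.0 kcal/mol; the value computed at ωB97M-V/def2-TZVP is -67.6 kcal/mol; the difference, 1.6 kcal/mol, is inside the margin.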